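Look with me at what sits on the atoms that react in `C[C:3]([CH:2]=[CH2:8])=[CH2:6].C[C:9](c1ccccc1)=[S:5]>>C[C:3]1=[CH:2][CH2:8][C@@:9](C)(c2ccccc2)[S:5][CH2:6]1`. As drawn, from left to right, this step is a hetero-Diels-Alder reaction of a diene with a thiocarbonyl compound. Which carbons of the diene `[CH2:8]=[CH:2][C:3](=[CH2:6])C` carry anything beyond hydrogen? C3, an inner carbon, bears a methyl group and is joined to the methylene end C6. C2, the other inner carbon, bears one hydrogen and is joined to the other methylene end, C8. And the thiocarbonyl compound `C[C:9](=[S:5])c1ccccc1`? Its carbon C9 bears a methyl group and a phenyl ring and is double-bonded to the sulfur atom S5. Which bonds change? Two new bonds form: C8-C9 joins one end of the diene to the thiocarbonyl carbon, and C6-S5 joins the other end to sulfur. C9-S5 drops to a single bond, C8-C2 and C3-C6 each drop to a single bond, and C2-C3 rises to a double bond. What is new in the product `C[C:3]1=[CH:2][CH2:8][C@@:9](C)(c2ccccc2)[S:5][CH2:6]1`? You now have a six-membered ring of five carbons and one sulfur; C9 bears its methyl group, its phenyl ring, S5 and C8, and S5 bears two carbons, C6 and C9. Geometries from B3LYP-D3(BJ)/def2-SVP; on them electronic energies in the gas phase, barriers from the separated molecules. +6.1 kcal/mol: by so much this step's barrier moves from B3LYP-D3(BJ)/def2-SVP, 7.3 kcal/mol, to ωB97M-V/def2-TZVP, 13.4 kcal/mol. The moves of 148 steps computed alike in its class have the median +6.1 kcal/mol; eight of ten of those steps lie between +3.9 kcal/mol and +7.2 kcal/mol: this step lies inside that span. Take what B3LYP-D3(BJ)/def2-SVP gives for the barrier of a next step computed alike, add the class's median, and the result estimates the ωB97M-V/def2-TZVP barrier within an allowance of 2.2 kcal/mol: for eight of ten or more of the counted steps the allowance was enough. With no median added, this step's two barriers, 7.3 kcal/mol and 13.4 kcal/mol, are 6.1 kcal/mol apart; counting the median in, the sum is 13.4 kcal/mol, the distance 0.0 kcal/mol: within the allowance. This step is one of the 148 steps counted.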